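`N[C:6](=O)[CH:8](N)[C:3]#[N:1]`

Four atoms make up the ring in which the bonds change at the saddle point: C6, C8, C3 and N1. In the reactant `N[C:6](=O)[CH:8](N)[C:3]#[N:1]`, C8 carries an amino group, the cyano group C3-N1 and the carboxamide carbon C6. In the product `N[C:6](=O)[N:1]=[C:3]=[CH:8]N`, the carboxamide carbon sits on N1, and C8, C3 and N1 make a chain of two cumulated double bonds. Written out, the step is `N[C:6](=O)[CH:8](N)[C:3]#[N:1]>>N[C:6](=O)[N:1]=[C:3]=[CH:8]N`. C6-N1 forms and C8-C6 breaks, so the carboxamide group moves from one end of the three-atom unit to the other. In the same step C8-C3 rises to a double bond. The triple bond C3-N1 is drawn as a double bond in the product.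

The saddle point and the minima on both sides of it were optimised at B3LYP-D3(BJ)/def2-SVP in the gas phase; every other level treated below is a single point on those structures. Two questions are open. By how much does the barrier of this one step differ when the energy is taken at another level? And how high is it at each?

A convention comes before any energy: unless something else is named, an energy here is an electronic energy at B3LYP-D3(BJ)/def2-SVP in the gas phase, and a barrier is counted from the minimum at the reactant end of the path.

The shifts are taken in the order of the levels' names, beginning with the level that differs from the geometry's own only in the dispersion term. For that level, set against B3LYP-D3(BJ)/def2-SVP, B3LYP/def2-SVP//B3LYP-D3(BJ)/def2-SVP moves the barrier, counted from the minimum at the reactant end of the path, by 0.3 kcal/mol, which counts as about the same, both in electronic energy in the gas phase. The next level differs in both its functional and its basis set, and here, set against B3LYP-D3(BJ)/def2-SVP, M06-2X/def2-TZVP//B3LYP-D3(BJ)/def2-SVP raises the barrier, counted from the minimum at the reactant end of the path, by 6.3 kcal/mol, both in electronic energy in the gas phase. For the last of the levels, set against B3LYP-D3(BJ)/def2-SVP, ωB97M-V/def2-TZVP//B3LYP-D3(BJ)/def2-SVP raises the barrier, counted from the minimum at the reactant end of the path, by 7.9 kcal/mol, both in electronic energy in the gas phase.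

What these shifts show concerns this saddle point and these levels alone; a ranking of the levels lies outside what the calculations address. With the shifts in place, the barriers themselves can be set out in the same order: the barrier in electronic energy above the minimum at the reactant end of the path in the gas phase, always with the saddle point and the minima on both sides as optimised at B3LYP-D3(BJ)/def2-SVP, comes to 76.9 kcal/mol at B3LYP-D3(BJ)/def2-SVP, 76.6 kcal/mol at B3LYP/def2-SVP, 83.2 kcal/mol at M06-2X/def2-TZVP and 84.8 kcal/mol at ωB97M-V/def2-TZVP.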